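`COC(=O)[C:8](C)=[N+:5]=[N-:4].Cl[C:9]#[CH:6]`

Notes to self on what "the barrier" means, using one cycloaddition. Bonds: C8-C9 forms and N4-C6 forms. Those are the only new bonds, and nothing is drawn as breaking. The partners are `COC(=O)[C:8](C)=[N+:5]=[N-:4]` and `Cl[C:9]#[CH:6]`, and the product is `COC(=O)[C@:8]1(C)[N:5]=[N:4][CH:6]=[C:9]1Cl`. In the diazo ester, C8 carries the methyl group and the ester group and is joined to N5, which is joined to terminal N4. In the alkyne, C9 carries the chlorine and C6 carries the hydrogen. As drawn, C9-C6 drops to a double bond and C8-N5 drops to a single bond. At the transition state the reacting atoms form a ring of five atoms, and the ester carbonyl group is s-trans to the reacting C8-N5 double bond.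

Questions to keep open while reading on. How high is the saddle point above the two free molecules? Does that height stay put when the kind of energy is changed? Which change of kind moves it, and which way?

Convention, stated a single time: barriers are counted from the separated molecules; unless something else is named they are given in electronic energy, in the gas phase, at ωB97M-V/def2-TZVP//B3LYP-D3(BJ)/def2-SVP. On that footing the calculation finds a 17.2 kcal/mol barrier in electronic energy above the separated molecules at ωB97M-V/def2-TZVP//B3LYP-D3(BJ)/def2-SVP in the gas phase.

Now walk along the kinds of energy, one at a time. The opening correction is the vibrational one: going from electronic energy to electronic energy with zero-point energy at B3LYP-D3(BJ)/def2-SVP in the gas phase moves the barrier, counted from the separated molecules, by 0.7 kcal/mol, which counts as about the same. The resulting value is a 17.9 kcal/mol barrier in electronic energy with zero-point energy above the separated molecules at ωB97M-V/def2-TZVP//B3LYP-D3(BJ)/def2-SVP in the gas phase. Next the thermal terms: going from electronic energy to enthalpy at B3LYP-D3(BJ)/def2-SVP in the gas phase moves the barrier, counted from the separated molecules, by 0.0 kcal/mol, which counts as about the same.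

Then comes the quantity that goes into a rate expression. The free energy of activation is the free energy of the transition state minus that of the reactants, taken at a chosen temperature and standard state, with the thermal and entropic contributions of all motions included. For this step, going from electronic energy to free energy (harmonic, 1 atm) at B3LYP-D3(BJ)/def2-SVP in the gas phase raises the barrier, counted from the separated molecules, by 12.1 kcal/mol. That leaves a 29.3 kcal/mol barrier in free energy (harmonic, 1 atm) above the separated molecules at ωB97M-V/def2-TZVP//B3LYP-D3(BJ)/def2-SVP in the gas phase.

What happens when the soft vibrations are handled differently? With that treatment the computed value is a 29.7 kcal/mol barrier in free energy (low modes after Grimme, 1 atm) above the separated molecules at ωB97M-V/def2-TZVP//B3LYP-D3(BJ)/def2-SVP in the gas phase.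

Last item is the standard state, which matters for me whenever two molecules become one. Here going from electronic energy to free energy (harmonic, 1 M) at B3LYP-D3(BJ)/def2-SVP in the gas phase raises the barrier, counted from the separated molecules, by 10.2 kcal/mol. With the Grimme handling of the soft vibrations kept, the optimised saddle point stands at a 27.8 kcal/mol barrier in free energy (low modes after Grimme, 1 M) above the separated molecules at ωB97M-V/def2-TZVP//B3LYP-D3(BJ)/def2-SVP in the gas phase. Whenever I quote a number for this reaction, I must write its kind and standard state next to it. With harmonic modes, the same saddle point has a 27.4 kcal/mol barrier in free energy (harmonic, 1 M) above the separated molecules at ωB97M-V/def2-TZVP//B3LYP-D3(BJ)/def2-SVP in the gas phase.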